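`c1ccc([CH:7]=[N+:6]=[N-:4])cc1.COC[C:2]#[CH:8]`

The ring in which the bonds change holds five atoms, C7, N6, N4, C8 and C2, and it belongs to the reaction `c1ccc([CH:7]=[N+:6]=[N-:4])cc1.COC[C:2]#[CH:8]>>COC[C:2]1=[CH:8][N:4]=[N:6][C@H:7]1c1ccccc1`. As drawn, from left to right, this step is a 1,3-dipolar cycloaddition of a diazo compound to an alkyne. On the left, C7 carries the phenyl ring and one hydrogen and is bonded to N6, which bears a formal positive charge, while the terminal N4 bears a formal negative charge. In the alkyne, C2 carries the methoxymethyl group and C8 carries a hydrogen. Two bonds form, C7-C2 and N4-C8, and they close the ring. The C7-N6 bond drops to a single bond. The C2-C8 bond is drawn triple in the alkyne and double in the ring. How high is the saddle point of this step? Which of several correct numbers is meant by the barrier, and where does its count begin?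

The setting, unless another is named: electronic energy, ωB97M-V/def2-TZVP//B3LYP-D3(BJ)/def2-SVP, the gas phase, with a barrier measured from the separated molecules. The calculation places the saddle point at a barrier of 13.1 kcal/mol in electronic energy above the separated molecules at ωB97M-V/def2-TZVP//B3LYP-D3(BJ)/def2-SVP in the gas phase.

The bare electronic energy is the start of a ladder of energy kinds. Zero-point energy is the vibrational energy that a molecule retains even in its lowest vibrational state. With this term included, the step has a barrier of 14.3 kcal/mol in electronic energy with zero-point energy above the separated molecules at ωB97M-V/def2-TZVP//B3LYP-D3(BJ)/def2-SVP in the gas phase. The next rung is enthalpy, which gives a barrier of 13.8 kcal/mol in enthalpy above the separated molecules at ωB97M-V/def2-TZVP//B3LYP-D3(BJ)/def2-SVP in the gas phase. At B3LYP-D3(BJ)/def2-SVP in the gas phase, enthalpy in place of electronic energy moves the barrier, counted from the separated molecules, by 0.7 kcal/mol: the two values count as about the same. Free energy is the next kind, and here the step has a barrier of 27.1 kcal/mol in free energy (harmonic, 1 atm) above the separated molecules at ωB97M-V/def2-TZVP//B3LYP-D3(BJ)/def2-SVP in the gas phase. At B3LYP-D3(BJ)/def2-SVP in the gas phase, free energy (harmonic, 1 atm) in place of electronic energy raises the barrier, counted from the separated molecules, by 14.0 kcal/mol. The treatment of the low modes comes next, with a barrier of 27.9 kcal/mol in free energy (low modes after Grimme, 1 atm) above the separated molecules at ωB97M-V/def2-TZVP//B3LYP-D3(BJ)/def2-SVP in the gas phase. A change of standard state then gives a barrier of 25.2 kcal/mol in free energy (harmonic, 1 M) above the separated molecules at ωB97M-V/def2-TZVP//B3LYP-D3(BJ)/def2-SVP in the gas phase. With both choices made, the step has a barrier of 26.1 kcal/mol in free energy (low modes after Grimme, 1 M) above the separated molecules at ωB97M-V/def2-TZVP//B3LYP-D3(BJ)/def2-SVP in the gas phase.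

Where else can the count begin, and how far apart do the two zeros lie? Counted from the complex of the two partners the barrier in electronic energy at B3LYP-D3(BJ)/def2-SVP in the gas phase is 8.2 kcal/mol higher than counted from the separated molecules. Keep basis-set superposition in mind: with a double-zeta basis, partners that sit close use each other's basis functions, so the complex and the saddle point both come out a few kcal/mol too low relative to the separated molecules. The second zero places the saddle point at a barrier of 18.7 kcal/mol in electronic energy above the complex of the two partners at ωB97M-V/def2-TZVP//B3LYP-D3(BJ)/def2-SVP in the gas phase. The free energy on the same zero gives a barrier of 21.8 kcal/mol in free energy (harmonic, 1 M) above the complex of the two partners at ωB97M-V/def2-TZVP//B3LYP-D3(BJ)/def2-SVP in the gas phase.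

Where does the step lead, once the ring has closed? The path ends with a reaction energy that comes to -49.1 kcal/mol in electronic energy between the minima at the two ends of the path at ωB97M-V/def2-TZVP//B3LYP-D3(BJ)/def2-SVP in the gas phase. The geometry level gives a reaction energy that comes to -43.9 kcal/mol in electronic energy between the minima at the two ends of the path at B3LYP-D3(BJ)/def2-SVP in the gas phase.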